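You see the same drawing on both sides of this step: every bond stays, and every ring keeps its atoms.

`c1(ccc(-n2c(sc3[c:2]([n:7](-[c:10]4[cH:8]ccc[c:4]4[O:9]C)[c:3](nc32)[NH:5]c2c(cccc2)OC)=[O:6])=S)cc1)OC`

The moving part is N7-C10, the bond that joins the pyrimidinone ring to the benzene ring with the methoxy group. What happens here is a biaryl-type turn through the plane. You follow one turn of the benzene ring about that bond. Both geometries and energies rest on the neural network potential OrbMol v2. What sits on each side of the turning bond? Around N7-C10, C3 bears a nitrogen substituent, C2 bears a carbonyl oxygen, C4 bears a methoxy group and C8 bears a hydrogen. Which atoms meet during the passage? In the flat form C3 lines up with C8, and C2 with C4. The passage with C3 facing C4 was not computed.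

A forecaster studied this drawing and the motion, with no number in hand. The forecaster saw the ring on N7 wedged between two substituted neighbours, the anilino nitrogen N5 on C3 and the carbonyl oxygen O6 on C2, and judged that, with a methoxy group on C4 and only H8 on C8, this ring rested almost square to its partner, with little conjugation to lose, as the electrons on N7 already served the carbonyl and C3. A weak contact between the hydrogen on N5 and O9 or the face of the ring was thought to tilt it a little from square. In the flat form, H8 had to squeeze past N5 while O9 had to pass O6, and the forecaster took this second contact as the costly one, as it joined crowding to repulsion between two electron-rich oxygens with nothing around to screen them. Some relief was allowed for: the methoxy methyl could turn away, the bonds at N7 could splay and bend out of plane, and oxygen was smaller than a methyl group. The loss of the attraction between N5 and O9 was counted as a little extra cost. The forecaster committed to a substantial barrier, one that left the rotation slow but not fully locked.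

Now turn to the calculation. The potential was trained to match ωB97M-V/def2-TZVPD. Read every energy on the following footing. Barriers count from the starting form, as gas-phase electronic energy. The turn costs a barrier of 28.3 kcal/mol. The path began from a single initial conformer. How did the forecast fare? The forecast of 24.0 kcal/mol for the barrier proved 4.3 kcal/mol too low. Where does the path finish? The end lies at 0.7 kcal/mol against the start, which counts as level. How far do the rings turn? At the start the twist of one ring against the other is about 70°, at the saddle point 10°, at the end about 70°. And the forecast angle? The guess for the twist at the start, 80°, lay about 10° too wide. Where does the torsion land? At the saddle point the torsion C3-N7-C10-C4 comes to -174°. What happens on each edge? At the transition state, where C3 meets C8, N5···H8 is down to 2.27 Å. On the edge where C2 faces C4, the closest contact at the transition state is O6···O9 at 2.54 Å. Does the turning bond stretch? N7-C10 keeps the value 1.44 Å from start to end. And the angle at N7? The angle C2-N7-C10 runs from 115° at the start to 125° at the transition state and to 116° at the end.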